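I start from the drawing: `Clc1ccccc1/[CH:8]=[S+:3]/[O-:7].CS[CH:6]=[CH2:4]>>CS[C@H:6]1[O:7][S:3][C@H:8](c2ccccc2Cl)[CH2:4]1`.

The forecaster reasoned that the polarity of the two ends would decide which atoms meet. I hold that thought for a moment and pin down what I am looking at.

As drawn, from left to right, this step is a 1,3-dipolar cycloaddition of a sulfine (a thiocarbonyl oxide) to an alkene.

Partner A is `[O-:7]/[S+:3]=[CH:8]/c1ccccc1Cl`, which bears S3, O7 and C8, and partner B is `[CH2:4]=[CH:6]SC`, which bears C4 and C6.

I read the atoms one by one. C8 bears the chlorophenyl ring and a hydrogen, and it is drawn double to S3. S3 is joined to O7. In partner B, C6 bears the methylthio group, and C4 is the methylene end. Two bonds form: C8-C4 and O7-C6. C8-S3 drops to a single bond, and so does C4-C6. The product ring holds five atoms: C6, O7, S3, C8 and C4. That much is certain from the drawing alone.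

Back to the forecaster. It argued that the formal positive charge on sulfur would make C8 the electrophilic end. It reasoned that O7 would be the nucleophilic end. The forecaster reasoned that the methylthio group would make C4 the nucleophilic carbon. It expected C6 to carry developing positive character, stabilised by the sulfur lone pair. The forecaster concluded that C4 would reach toward C8 first and further. It expected the O7-C6 bond to lag and to close onto a partly cationic carbon. The forecaster expected the C8-C4 distance at the transition state to be clearly shorter than the O7-C6 distance. It judged that this good match of the two ends should keep the barrier down. It expected the transition state to come early, before much change of geometry. It expected the oxygen-carbon contact to be still long at that point.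

Now I leave the forecast and go to the calculation, one item at a time. I begin with the carbon-carbon contact. The optimised saddle point, with a single imaginary frequency of 428i cm-1, has C8-C4 at 2.04 Å at the transition state. The forecast of 2.18 Å for C8-C4 is 0.14 Å longer than the calculated value and counts as a hit.

Now the oxygen side. The same structure has O7-C6 at 2.41 Å. The forecast of 2.50 Å for O7-C6 is 0.09 Å longer than the calculated value and counts as a hit.

For scale, I set the product beside it: the path ends with C8-C4 at 1.55 Å at the product end of the path and O7-C6 at 1.41 Å.

Geometry is settled, and I move on to energy. Before the first value I fix the terms: what follows is electronic energy at ωB97M-V/def2-TZVP on geometries from B3LYP-D3(BJ)/def2-SVP in the gas phase wherever nothing else is named, with each barrier counted from the complex of the two partners. The transition state computed for this step is the exo one.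

Reaching the saddle shape costs each partner something. Partner A pays 13.2 kcal/mol of electronic energy to distort partner A into its transition-state shape at B3LYP-D3(BJ)/def2-SVP in the gas phase. Partner B pays 7.1 kcal/mol of electronic energy to distort partner B into its transition-state shape at B3LYP-D3(BJ)/def2-SVP in the gas phase. Set against those costs comes an electronic interaction energy of -19.3 kcal/mol between the two distorted partners at the transition state at B3LYP-D3(BJ)/def2-SVP in the gas phase.

Next I take the two ends of the path. Between them lies a -30.5 kcal/mol reaction energy in electronic energy between the minima at the two ends of the path at ωB97M-V/def2-TZVP//B3LYP-D3(BJ)/def2-SVP in the gas phase.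

Now the climb itself, which is the number I care about most here. With the saddle point and the minima on both sides kept as optimised at B3LYP-D3(BJ)/def2-SVP, the barrier in electronic energy above the complex of the two partners in the gas phase comes to 12.9 kcal/mol at B3LYP-D3(BJ)/def2-SVP, 13.4 kcal/mol at M06-2X/6-31G(d), 18.3 kcal/mol at M06-2X/def2-TZVP, 19.7 kcal/mol at ωB97X-D/def2-TZVP and 18.9 kcal/mol at ωB97M-V/def2-TZVP. The blind forecast of 17.0 kcal/mol for the barrier in electronic energy above the complex of the two partners at ωB97M-V/def2-TZVP//B3LYP-D3(BJ)/def2-SVP in the gas phase lies 1.9 kcal/mol under the calculated value and counts as a hit.

I turn to the frontier orbitals. Partner A has the LUMO of partner A at -2.8 eV at B3LYP-D3(BJ)/def2-SVP, and partner B has the HOMO of partner B at -5.8 eV at B3LYP-D3(BJ)/def2-SVP. The gap from the HOMO of partner A to the LUMO of partner B at B3LYP-D3(BJ)/def2-SVP, 6.5 eV, is larger than the gap from the HOMO of partner B to the LUMO of partner A at B3LYP-D3(BJ)/def2-SVP, 3.0 eV.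

Bonds and charges remain, and I define them before I use them: by bond order is meant the Wiberg bond order in the IAO basis, by charge the IAO charge, at B3LYP-D3(BJ)/def2-SVP. Which way has charge moved? Partner A has taken up 0.21 e of charge at the transition state, and partner B has given up 0.21 e of charge at the transition state.

Now the two new bonds. The saddle point has C8-C4 with a bond order of 0.48 at the transition state and O7-C6 with a bond order of 0.23. The drawing's other changes stand beside them, with C8-S3 with a bond order of 1.20 and C4-C6 with a bond order of 1.44, while O7-S3, drawn single on both sides, has a bond order of 1.13. C8-C4 has covered 48% of the way to its product bond order. O7-C6 has covered 23% of the way to its product bond order. The two forming bonds have made 35% of their change in bond order on average. I also note a synchronicity of 0.64 at the transition state. C8-C4 makes up 86% of the stretching of the two forming bonds in the imaginary mode. Along the path the bonds change in one stage.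

One question is left: where on the path does the saddle point sit? The blind forecast that the transition state would be early holds: the transition state is early.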